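What the drawing of `C=C[N:2]=[N+:1]=[N-:6].CCC[C:5]#[C:8]C>>C=C[n:2]1[n:1][n:6][c:5](CCC)[c:8]1C` offers at once is the set of groups on the reacting atoms. A vinyl group sits on N2, at one end of the chain N2, N1, N6; the other end, N6, bears no group at all. N1, in the middle, carries a formal positive charge and N6 a formal negative one. In the second molecule, `C[C:8]#[C:5]CCC`, the triple bond C5-C8 has a propyl group on C5 and a methyl group on C8. Each carbon of that triple bond thus carries a chain of its own, one of three carbons and one of a single carbon, whereas of the two nitrogen ends only N2 is substituted.

As drawn, from left to right, this step is a 1,3-dipolar cycloaddition of an azide to an alkyne.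

Both molecules on the left are open chains. The product, `C=C[n:2]1[n:1][n:6][c:5](CCC)[c:8]1C`, holds a five-membered ring. Going round it from the nitrogen with the vinyl group, one meets N2, N1, N6, C5 and C8. The nitrogen chain thus supplies three ring atoms and the triple bond two. Two bonds form as drawn: N2-C8 joins the substituted nitrogen end to the carbon with the methyl group, and N6-C5 joins the free nitrogen end to the carbon with the propyl group. The vinyl group stays on N2, the methyl group on C8 and the propyl group on C5. N1 keeps its place between N2 and N6, and C5 stays bonded to C8. The drawing leaves open what the path itself does; that needs the calculation.

Along the path the bonds change in one stage. The level is B3LYP-D3(BJ)/def2-SVP in the gas phase, the energies are given in electronic energy and a barrier is counted from the complex of the two partners, unless something else is named. The bond orders are of Wiberg's kind, in the IAO basis.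

The atoms to watch are N2 with C8 and N6 with C5: at 2% of the stretch of the path in which the bonds change, the electronic energy at B3LYP-D3(BJ)/def2-SVP in the gas phase is 15.3 kcal/mol above the complex of the two partners, with N2-C8 at 2.50 Å (bond order 0.06), N6-C5 at 2.51 Å (0.07).

How high is the barrier on this path? The calculation gives a barrier that comes to 20.6 kcal/mol above the complex of the two partners, in electronic energy at B3LYP-D3(BJ)/def2-SVP in the gas phase. Beside it stands a barrier that comes to 25.5 kcal/mol above the complex of the two partners, in electronic energy at ωB97M-V/def2-TZVP//B3LYP-D3(BJ)/def2-SVP in the gas phase.

Where does the transition state lie? The transition state lies at 29% of the stretch of the path in which the bonds change.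

And by the progress of the bonds themselves, where does it stand? Judged by how far the bond changes have come at the transition state, 22% on average (under 40% early, over 60% late), the transition state is early; the per cent of the stretch says where it lies on the way, which is another measure.

For N2-C8 and N6-C5 once more, at 29% of the stretch of the path in which the bonds change, the electronic energy at B3LYP-D3(BJ)/def2-SVP in the gas phase is 20.6 kcal/mol above the complex of the two partners, with N2-C8 at 2.27 Å (bond order 0.23), N6-C5 at 2.12 Å (0.31).

From the point at 29% of that stretch the energy has 84.9 kcal/mol yet to fall to the minimum at the product end of the path. The path as a whole has a reaction energy that comes to -64.3 kcal/mol between the minima at the two ends of the path, in electronic energy at B3LYP-D3(BJ)/def2-SVP in the gas phase.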